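In `c1ccc([N+:9]([BH3-:1])=[CH2:3])cc1>>c1ccc([N:9]([BH2:1])[CH3:3])cc1`, the bond to be made is H1-C3 and the bond to be broken is B1-H1. As drawn, from left to right, this step is a hydride shift from boron to carbon in the Lewis adduct of a borane and an imine. The step starts from the Lewis adduct of the borane and the imine, and the B-N bond stays; the saddle point and the path are computed here for that adduct alone, in the gas phase. The reactant, `[BH3-:1][N+:9](=[CH2:3])c1ccccc1`, has nitrogen N9 carrying a phenyl ring, a double bond to the methylene carbon C3, and the boron B1. Three hydrogens sit on B1, H1 among them, and C3 has two. As drawn, N9 carries a positive formal charge and B1 a negative one. In the product, `[BH2:1][N:9]([CH3:3])c1ccccc1`, H1 has passed from B1 to C3, which now carries three hydrogens as a methyl group. B1 is left with two hydrogens, and C3-N9 drops to a single bond. Both N9 and B1 are uncharged in the product as drawn. The barriers told here are electronic energies, all at B3LYP-D3(BJ)/def2-SVP; as its zero a barrier has the reactant at its lowest located minimum; no structure was relaxed in a solvent model: each such model acts on the gas-phase geometries as they are. This step's barrier is 26.8 kcal/mol in the gas phase and 28.5 kcal/mol in a conductor-like polarizable continuum model of toluene; the shift with the change of medium is +1.7 kcal/mol. In the class as counted, 108 steps, the median shift of the barrier is +1.4 kcal/mol; eight of ten lie between +1.0 kcal/mol and +1.8 kcal/mol; this step belongs to those counted and lies within that span. With a further step of the class in view, add 1.4 kcal/mol to its barrier in the gas phase to estimate the one in the conductor-like model of toluene, plus or minus 0.4 kcal/mol, the farthest that the span runs from its median; the margin tells how well the one medium's barrier can stand in for the other's, nothing on the continuum model's accuracy. Carried out on this step, the rule gives 26.8 kcal/mol plus 1.4 kcal/mol, that is 28.2 kcal/mol; the barrier computed in the conductor-like model of toluene is 28.5 kcal/mol; the two lie 0.3 kcal/mol apart, inside the margin; the barrier in the gas phase, left as it is, lies 1.7 kcal/mol from the value computed in the conductor-like model of toluene.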